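`CCC/[CH:5]=[CH:1]/[CH2:3][O:2][CH:4]=[CH2:9]`

We start with the ring of reacting atoms: C9, C4, O2, C3, C1 and C5, six of them, and at the saddle point they form a chair. Let us write the reactant, `CCC/[CH:5]=[CH:1]/[CH2:3][O:2][CH:4]=[CH2:9]`, and walk round it. C9 and C4 are the vinyl carbons, and O2 links C4 to the methylene carbon C3. C3 is bonded to C1, and C1 is doubly bonded to C5, which carries the propyl chain. The product is `CCC[C@@H:5]([CH2:9][CH:4]=[O:2])[CH:1]=[CH2:3]`.

What has to happen between these two drawings? C9-C5 forms and O2-C3 breaks. Around them, C4-O2 rises to a double bond and gives the aldehyde, and C3-C1 rises to a double bond and gives the new terminal vinyl group. C9-C4 drops to a single bond, and C1-C5 drops to a single bond. C5 ends up as the stereocentre, holding the propyl chain, C9 and C1.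

Now we need an energy, and with it a convention. For everything we write from here on, what follows is electronic energy at B3LYP-D3(BJ)/def2-SVP in the gas phase wherever nothing else is named, with each barrier counted from the reactant at its lowest located minimum. The saddle point and the minima on both sides are optimised there; every other level is a single point on those geometries.

How high is the barrier at each level we have? We put them side by side on the board: on the geometries optimised at B3LYP-D3(BJ)/def2-SVP, the saddle point's and those of the minima on both sides, the barrier in electronic energy above the reactant at its lowest located minimum in the gas phase comes to 28.5 kcal/mol at B3LYP-D3(BJ)/def2-SVP, 31.6 kcal/mol at B3LYP/def2-SVP, 33.9 kcal/mol at M06-2X/6-31G(d), 29.6 kcal/mol at PBE0-D3(BJ)/def2-TZVP and 33.4 kcal/mol at ωB97X-D/def2-TZVP.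

What does the reaction give back? At the geometry's own level we find a -13.8 kcal/mol reaction energy in electronic energy between the separate, relaxed molecules of the two sides at B3LYP-D3(BJ)/def2-SVP in the gas phase. With the dispersion term left out we have a -11.9 kcal/mol reaction energy in electronic energy between the separate, relaxed molecules of the two sides at B3LYP/def2-SVP//B3LYP-D3(BJ)/def2-SVP in the gas phase. Next stands a -13.8 kcal/mol reaction energy in electronic energy between the separate, relaxed molecules of the two sides at M06-2X/6-31G(d)//B3LYP-D3(BJ)/def2-SVP in the gas phase. Then comes a -14.9 kcal/mol reaction energy in electronic energy between the separate, relaxed molecules of the two sides at PBE0-D3(BJ)/def2-TZVP//B3LYP-D3(BJ)/def2-SVP in the gas phase, and beside it a -16.1 kcal/mol reaction energy in electronic energy between the separate, relaxed molecules of the two sides at ωB97X-D/def2-TZVP//B3LYP-D3(BJ)/def2-SVP in the gas phase.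

Which way, and by how much, does each barrier differ from the one at the geometry's own level? For the dispersion term, at B3LYP-D3(BJ)/def2-SVP, in electronic energy, the D3(BJ) dispersion term lowers the barrier, counted from the reactant at its lowest located minimum, by 3.1 kcal/mol. Going from B3LYP-D3(BJ)/def2-SVP to M06-2X/6-31G(d)//B3LYP-D3(BJ)/def2-SVP, in electronic energy in the gas phase, raises the barrier, counted from the reactant at its lowest located minimum, by 5.4 kcal/mol. Going from B3LYP-D3(BJ)/def2-SVP to PBE0-D3(BJ)/def2-TZVP//B3LYP-D3(BJ)/def2-SVP, in electronic energy in the gas phase, raises the barrier, counted from the reactant at its lowest located minimum, by 1.1 kcal/mol. Going from B3LYP-D3(BJ)/def2-SVP to ωB97X-D/def2-TZVP//B3LYP-D3(BJ)/def2-SVP, in electronic energy in the gas phase, raises the barrier, counted from the reactant at its lowest located minimum, by 4.9 kcal/mol.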